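The forecaster had the structures, the bonds that change, the level and the medium in front of it, and no number of the calculation. The drawing was this: `O=[C:3]=[CH:8]F.BrC=[C:2]=[O:9]>>O=[C:3]1[C@H:8](F)/[C:2](=C/Br)[O:9]1`.

As drawn, from left to right, this step is a [2+2] cycloaddition of two ketenes to a 4-alkylidene beta-lactone (the diketene type).

Partner A is `O=[C:3]=[CH:8]F`, which bears C3 and C8, and partner B is `[O:9]=[C:2]=CBr`, which bears C2 and O9.

In partner A, C3 is the central carbon of the cumulene and still bears its oxygen, while C8 carries fluorine and a hydrogen. In partner B, C2 is the central carbon, joined to O9 and to the carbon that bears bromine. The drawn product holds a four-membered ring. Its members are C3, C8, C2 and O9. Fluorine stays on C8, and C2 ends up with an exocyclic double bond to the bromine-bearing carbon. Two bonds form, C8-C2 and C3-O9. C8-C3 drops to a single bond, and C2-O9 drops to a single bond.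

The forecaster reasoned that C8 was the electron-rich end of its cumulene and that C2 was the electrophilic site of partner B. It expected C8-C2 to lead. It thought C3-O9 should lag, because that carbonyl carbon would become strongly electrophilic only as the first bond advanced. The forecaster argued that the fluorine on C8 would lower the nucleophilicity of that carbon and retard the leading step. It expected the bromine to make C2 a better electrophile, with only partial compensation. From this balance the forecaster judged that the barrier would lie somewhat above that of an unsubstituted ketene. The forecaster pictured C8-C2 as already advanced and C3-O9 as barely begun, with the ring still open. It concluded that the transition state would be central, since considerable geometric change would still be to come in the ring closure.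

The calculation now takes over, beginning with the energy. The level is ωB97M-V/def2-TZVP//B3LYP-D3(BJ)/def2-SVP in the gas phase and the energies are given in electronic energy, unless something else is named; a barrier is counted from the separated molecules. Building the saddle geometry costs energy in each molecule. The electronic distortion energy of partner B at B3LYP-D3(BJ)/def2-SVP in the gas phase, 16.1 kcal/mol, is larger than that of partner A, 7.9 kcal/mol. With the attraction between the distorted partners included, the 7.9 kcal/mol of electronic energy to distort partner A, the 16.1 kcal/mol of electronic energy to distort partner B and the electronic interaction energy of -15.6 kcal/mol between them add up to the barrier of 8.4 kcal/mol in electronic energy above the separated molecules at B3LYP-D3(BJ)/def2-SVP in the gas phase. The calculation arrives at a barrier of 10.5 kcal/mol in electronic energy above the separated molecules at ωB97M-V/def2-TZVP//B3LYP-D3(BJ)/def2-SVP in the gas phase. The blind forecast of 30.0 kcal/mol for the barrier in electronic energy above the separated molecules at ωB97M-V/def2-TZVP//B3LYP-D3(BJ)/def2-SVP in the gas phase was 19.5 kcal/mol too high.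

The geometry of the saddle point comes next. The yardstick for the two forming bonds is C8-C2 measuring 1.51 Å at the product end of the path and C3-O9 measuring 1.40 Å. The optimised structure has C8-C2 measuring 1.83 Å at the transition state. The forecast of 2.05 Å for C8-C2 was 0.22 Å too long. The ring-closing contact comes out with C3-O9 measuring 2.67 Å. The forecast of 2.40 Å for C3-O9 was 0.27 Å too short. The motion across the saddle point is carried by a single imaginary frequency of 342i cm-1. C8-C2 makes up 81% of the stretching of the two forming bonds in the imaginary mode, and C3-O9 makes up 19% of the stretching of the two forming bonds in the imaginary mode.

By bond order is meant the Wiberg bond order in the IAO basis, by charge the IAO charge, at B3LYP-D3(BJ)/def2-SVP. How far have the forming bonds come by then? The optimised structure shows a bond order of 0.49 for C8-C2 at the transition state and a bond order of 0.09 for C3-O9. Within the two cumulene units stand a bond order of 1.25 for C8-C3 and a bond order of 1.65 for C2-O9. Between the two molecules, partner A has given up 0.38 e of charge at the transition state, and partner B has taken up 0.38 e of charge at the transition state. C8-C2 has covered 50% of the way to its product bond order at the transition state, and C3-O9 has covered 9% of the way to its product bond order. The two forming bonds have made 30% of their change in bond order on average. The blind forecast that the transition state would be central does not hold: the transition state is early.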